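`C=[C:12]([O:7]C)[CH2:11][C:1](=C)N>>C=[C:12]=[CH2:11].C=[C:1](N)[O:7]C` is the first reaction of this case, and `C[C@H]1O[C@H:5]1[CH2:10][OH:6]>>C[C@H]1O[CH2:5]1.[O:6]=[CH2:10]` is the second reaction. Which barrier stands higher, the one for the shift of a methoxy oxygen that sheds allene or the one for the break-up of an epoxide alcohol that sheds formaldehyde, and how does the gap between the two move on the way from electronic energy to free energy?

The first reaction starts from an open chain of five carbon atoms, with a carbon-carbon double bond at each end and one methylene group in the middle. That methylene carbon is C11. On one side of it stands C1, which bears an amino group; on the other side stands C12, which bears a methoxy group through O7. Each of C1 and C12 also holds a terminal methylene group by its double bond. The molecule has no ring and no formal charge, and its drawing shows eleven bonds to hydrogen: two on each terminal methylene group, two on C11, two on the nitrogen and three on the methyl group of the methoxy.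

The arrow touches three carbon atoms of the chain and one oxygen atom. C12-O7 breaks, and C1-O7 forms, which carries the oxygen with its methyl group across from one carbon to the other. C11-C1 breaks as well, and that bond is what cuts the chain in two. C11-C12 rises to a double bond. C12 then stands between two double bonds, one to C11 and one to its terminal methylene group, and these three carbon atoms are allene. The other fragment is C1 with everything it held or gained: the amino group, the terminal methylene group and now the methoxy group. All eleven bonds to hydrogen go through unchanged: the hydrogens of C11 stay on C11, and those of the amino group stay on nitrogen. At the saddle point C1, C11, C12 and O7 form a ring of four atoms.

The second reaction starts from an epoxide, a three-membered ring of two carbon atoms and one oxygen atom. One ring carbon bears a methyl group. The other ring carbon, C5, bears a hydroxymethyl side chain: C10 is its carbon, O6 its oxygen and H6 the hydrogen on that oxygen. The molecule is neutral, and its drawing shows eight bonds to hydrogen: three on the methyl group, one on each ring carbon, two on C10 and one on O6.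

The arrow touches the side chain and C5, and the ring oxygen keeps both of its bonds. O6-H6 breaks, and C5-H6 forms, which moves the hydroxyl hydrogen onto the ring carbon. C5-C10 breaks, and that bond is what releases the side chain from the ring. C10-O6 rises to a double bond, and C10 with its two hydrogens and O6 leave as formaldehyde. The remaining fragment is still an epoxide, now with two hydrogens on C5 and the methyl group on its neighbour. At the saddle point C5, C10, O6 and H6 form a ring of four atoms.

The two drawings share a count of changes: in each, two bonds break, one bond forms and one bond rises to a double bond. In each, a small molecule with a new double bond leaves a partner that holds the remaining atoms. They part in what travels. The first reaction moves an oxygen atom with its methyl group between two carbon atoms; the second reaction moves a single hydrogen atom from oxygen to carbon. The new bond is a carbon-oxygen bond in the first reaction and a carbon-hydrogen bond in the second. The first drawing holds nitrogen and no ring; the second holds a ring and no nitrogen, and that ring passes through intact. Both rings of four atoms at the saddle points hold the carbon-carbon bond that breaks; the one in the first reaction is made of three carbon atoms and one oxygen atom, the one in the second of two carbon atoms, one oxygen atom and one hydrogen atom.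

Side by side, one or more of the bonds that form or break in the second reaction end at a hydrogen atom, in the first reaction none does; both start from one molecule and end as more than one; the two are paired because their electronic barriers lie within 5.0 kcal/mol, their heavy atoms within three, they share no molecule and are not of one class.

Both arrows also cut exactly one carbon-carbon single bond of the reactant, between a chain carbon and its neighbour in the first reaction and between a ring carbon and its side chain in the second.

Each barrier is counted from the minimum at the reactant end of the path; all stand at ωB97M-V/def2-TZVP on geometries from B3LYP-D3(BJ)/def2-SVP in the gas phase. Zero-point and thermal terms come from a frequency calculation at B3LYP-D3(BJ)/def2-SVP, at 298.15 K. For the first reaction, in kcal/mol: 99.2 in electronic energy, 95.2 with zero-point energy, 95.4 as an enthalpy, 95.8 as a free energy (harmonic, 1 atm), 95.4 as a free energy (low modes after Grimme, 1 M). The barrier of the second reaction, kind by kind, in kcal/mol: 98.1 (electronic energy), 92.7 (with zero-point energy), 92.9 (enthalpy), 92.2 (free energy, harmonic, 1 atm), 92.3 (free energy, low modes after Grimme, 1 M).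

Each drawing has a single reactant on its left. From 1 atm to 1 M neither free-energy barrier moves: in each reaction one species becomes one saddle point. What is left of the last step once the standard state is set aside, about -0.4 in the first reaction and about 0.0 kcal/mol in the second, is the low modes' treatment after Grimme.

In electronic energy the first reaction's barrier is the higher by 1.1 kcal/mol, in free energy (low modes after Grimme, 1 M) by 3.1 kcal/mol: the gap has grown by 2.0 kcal/mol. Zero-point energy changes the first reaction's barrier less the second's by +1.4, the step to enthalpy by 0.0, the step to free energy by +1.1 and the last step by -0.5 kcal/mol: +2.0 kcal/mol in all, from +1.1 kcal/mol in electronic energy to +3.1 kcal/mol in free energy (low modes after Grimme, 1 M); a plus raises the first reaction's barrier against the second's. No other step moves the gap as far as zero-point energy does; among pairs of this kind (a hydrogen at the changing bonds in one reaction alone; both from one molecule to more than one) drawn as this one is, computed alike, in which one step leads at all, it is that step in 81 of every 100. With zero-point energy the second reaction's barrier changes by -5.4 and the first reaction's by -4.0 kcal/mol: the lower step, by 1.4 kcal/mol, is the second reaction's.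

O6-H6, which breaks in the second reaction, is the hydroxyl bond at the open end of the side chain, on the oxygen that C10 carries outside the three-membered ring. Above 2,500 cm-1 the first reaction has eleven modes in the reactant and eleven at the saddle point, the second eight and seven; in both the first count equals the number of bonds to hydrogen atoms; O6-H6, the one bond to hydrogen that breaks in the second reaction, stands beside one such mode that is missing at its saddle point; the first reaction has no bond to hydrogen that breaks and keeps every such mode.

The two drawings divide into their bonds to hydrogen and everything else: of the two zero-point steps the modes above 2,500 cm-1 give +0.5 in the first reaction and -5.5 kcal/mol in the second, 6.0 kcal/mol apart, the lower in the second reaction; all other modes together give -4.5 in the first and +0.1 kcal/mol in the second.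

For the two reactions drawn at the outset, as in 82 of 100 pairs of this kind, the reaction with a hydrogen among the atoms whose bonds form or break has the lower zero-point step; this share is counted over all pairs of the kind, and asks only which zero-point step is the lower. The modes above 2,500 cm-1 are the stretches of the bonds to hydrogen; in the second reaction the hydrogen whose bond breaks has no such stretch at the saddle point, and that stretch's zero-point energy comes off the barrier; all other modes together take back 4.6 kcal/mol of the 6.0 kcal/mol that the modes above 2,500 cm-1 put between the two zero-point steps.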